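`O=C(C[C@@:9]1([Cl:2])[N:1]=[N:8]1)C(F)(F)F`

Start at C9 in `O=C(C[C@@:9]1([Cl:2])[N:1]=[N:8]1)C(F)(F)F`. This carbon carries a chlorine, Cl2, and a methylene group, and its other two bonds go to the nitrogens N1 and N8. The methylene group is joined to a ketone carbonyl, and the carbonyl carbon's other neighbour is a trifluoromethyl group. The reaction as drawn is `O=C(C[C@@:9]1([Cl:2])[N:1]=[N:8]1)C(F)(F)F>>O=C(C[C:9][Cl:2])C(F)(F)F.[N:1]#[N:8]`. As drawn, from left to right, this step is a loss of dinitrogen from a diazirine to a carbene.

The reactant holds a three-membered ring. Its atoms are C9, N1 and N8, with a double bond between the two nitrogens. On the product side stand two separate molecules. One is dinitrogen, `[N:1]#[N:8]`, made up of N1 and N8. The other is the carbene `O=C(C[C:9][Cl:2])C(F)(F)F`, a chain that holds the trifluoromethyl ketone and ends in C9. The bonds that are gone are the two from carbon to nitrogen: C9-N1 breaks and C9-N8 breaks. The product side has no bond between two atoms that were apart in the reactant. The link between N1 and N8 is drawn double on the left and triple on the right. C9 has four neighbours in the reactant; in the carbene it has two, Cl2 and the methylene carbon.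

By reaction energy is meant the difference between the separate, relaxed molecules of the two sides; all energies are electronic energies in the gas phase; both levels are run on one set of geometries, from B3LYP-D3(BJ)/def2-SVP. At B3LYP/def2-SVP this step's reaction energy is 12.1 kcal/mol; at B3LYP-D3(BJ)/def2-SVP it is 14.7 kcal/mol; that is a shift of +2.6 kcal/mol. Over 107 counted steps of this class, the shift has a median of +3.3 kcal/mol, eight of ten from +2.5 kcal/mol to +4.5 kcal/mol; among those counted, this step lies inside that span. For a further step in this class, the estimate of the reaction energy at B3LYP-D3(BJ)/def2-SVP is the value at B3LYP/def2-SVP plus 3.3 kcal/mol, usually to within 1.2 kcal/mol, as far as that span reaches from the median; the margin is on the shift between the two levels alone, not on how accurate either level is. For this step the rule yields 12.1 kcal/mol plus 3.3 kcal/mol, that is 15.4 kcal/mol; the value computed at B3LYP-D3(BJ)/def2-SVP is 14.7 kcal/mol; the two values lie 0.7 kcal/mol apart, inside the margin.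

How often such an estimate holds was counted on some computed cases of the class; for further cases it may hold less often.

B3LYP-D3(BJ)/def2-SVP puts this step's reaction energy too high: on the same geometries ωB97M-V/def2-TZVP gives +8.8 kcal/mol.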